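How high is the barrier for this step? I turn to the drawing. The step reads `[Pd+:3](<-[P:2](C)(C)C)(<-[OH:6][B-:1]1([c:5]2ccc(F)cc2)OCCO1)[c:4]1ccc(C(F)(F)F)cc1NC(=O)c1cc(nc2c1cccc2)-c1ccc(o1)C>>[Pd:3](<-[OH:6][B:1]1OCCO1)([c:4]1ccc(C(F)(F)F)cc1NC(c1cc(-c2ccc(o2)C)nc2ccccc21)=O)([c:5]1ccc(cc1)F)<-[P:2](C)(C)C`. What happens here is an aryl transfer from boron to palladium (a transmetalation). Pd3-C5 forms and C5-B1 breaks. The origin of the coordinates and energies is OrbMol v2, a neural network potential. I read the metal first. Pd3 carries a positive charge and holds C4, P2 and O6. P2 belongs to trimethylphosphine. The aryl ring at C4 bears a trifluoromethyl group and an amide nitrogen. That amide leads on to a quinoline with a methylfuran attached. Now I read the boron. B1 carries a negative charge and holds O6, the fluorophenyl carbon C5 and the oxygens of a glycol ring. O6 is a hydroxyl oxygen, and it links B1 to Pd3. C5 already touches Pd3 at the start, though the drawing shows no bond between the two. In the end drawing, Pd3 holds C4, C5, P2 and O6, and B1 has lost its aryl ring. This is one step of the cycle, from a complex taken as formed.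

The forecaster saw only the drawing and began from the charges. It took Pd3 as a cationic, square-planar center bearing an electron-poor aryl group, and B1 as an anionic boron whose bond to the fluoroaryl carbon was already weak and electron-rich. Little reorganization seemed necessary, because the ring only had to tilt and slide its ipso carbon from boron onto palladium, through an arrangement of Pd3, O6, B1 and C5. An electron-poor metal meeting a nucleophilic boronate pointed to a modest barrier, with some cost for placing C5 opposite the strongly donating phosphine. The forecaster put the saddle point early to middling, with the breaking bond partly stretched and the forming bond still longer than its final length. For the overall energy it weighed the lost charge separation and the new metal-carbon bond against a weaker donor at O6 and crowded aryl groups side by side. In the gas phase it let the neutralization dominate and committed to a clearly downhill step.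

Now I open the calculation. Gas-phase electronic energy is meant, counted from the first minimum. The step has a barrier of 8.9 kcal/mol. One starting conformer stands behind the barrier. The guess for the barrier, 10.0 kcal/mol, ended up 1.1 kcal/mol too high. Next I read the end of the profile. The step ends 3.7 kcal/mol below its start. The same profile holds a barrier of 12.6 kcal/mol for the way back. On end minus start the forecaster offered -15.0 kcal/mol, which is 11.3 kcal/mol too low. The potential imitates ωB97M-V/def2-TZVPD. Now I look at the geometry. At the saddle point the four atoms on Pd3 pair off, C5 across from P2 and O6 across from C4. At the saddle point the angle P2-Pd3-C5 is 178°, in the second minimum 177°. I follow the ring at C5 onto the metal. Pd3-C5 reads 2.16 Å in the transition structure, against 2.31 Å in the first minimum and 2.06 Å in the second minimum. For the forming bond at the saddle point the forecast was 2.25 Å, 0.09 Å too long. Then I turn to the boron end of that ring. C5-B1 is 1.65 Å in the first minimum and 2.00 Å at the saddle. On the breaking bond at the transition state the forecaster said 1.85 Å, which is 0.15 Å too short. I check the atoms around B1, which ends with O6 and the glycol oxygens alone. At the transition state the total of the angles between the oxygens at B1 comes to 342°; it is 326° in the first minimum and 360° in the second minimum. I also track how the ring carbon sits between both centers. In the first minimum the angle Pd3-C5-B1 is 83°, at the transition state 75°. Last, I check the bonds that stay on Pd3. Pd3-C4 is 1.98 Å in the first minimum, 1.98 Å at the saddle point and 1.97 Å in the second minimum. Pd3-O6 moves from 2.12 Å in the first minimum to 2.15 Å at the transition state.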